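`CCC[C:4]1=[C:3](C)[CH2:6][S:9](=O)(=O)[CH2:1]1`

Begin with what flanks the sulfur in this drawing, everyone: you see two methylene carbons, C1 and C6, each bonded to S9, which also carries two oxygens: `CCC[C:4]1=[C:3](C)[CH2:6][S:9](=O)(=O)[CH2:1]1>>CCC[C:4]([C:3](C)=[CH2:6])=[CH2:1].O=[S:9]=O`. The step drawn here, read from left to right, is a cheletropic loss of sulfur dioxide from a 3-sulfolene to a diene. What is the molecule on the left? It is a five-membered ring of one sulfur and four carbons. C3 carries a methyl group and C4 a propyl group, and these two ring carbons share the drawn double bond. C6 is bonded to C3, and C1 is bonded to C4. What do you find on the right? There are two molecules. One is sulfur dioxide, S9 with its two oxygens. The other is the diene, an open chain running C1, C4, C3, C6, with a methylene end at each terminus. Which bonds are gone? C6-S9 breaks and C1-S9 breaks, and the sulfur leaves the ring. Which are new? No pair of atoms that stands apart on the left is bonded on the right. Now look along the carbons: C6-C3 rises to a double bond, C4-C1 rises to a double bond, and C3-C4 drops to a single bond. All energies are electronic energies in the gas phase; reaction energies are differences between the separate, relaxed molecules of the two sides; the two levels differ in how the energy is computed, not in the structures: the geometries are those of B3LYP-D3(BJ)/def2-SVP. For this step the calculation gives a reaction energy of 19.2 kcal/mol at M06-2X/def2-TZVP and of 19.9 kcal/mol at ωB97M-V/def2-TZVP; that is a shift of +0.7 kcal/mol. For this class (493 counted steps), shifts run from +0.4 kcal/mol to +1.5 kcal/mol in eight cases of ten, with a median of +0.8 kcal/mol; among those counted, this step lies inside that span. For a further step of this class, add 0.8 kcal/mol to its reaction energy at M06-2X/def2-TZVP to estimate the one at ωB97M-V/def2-TZVP, allowing 0.7 kcal/mol, that span's farthest reach from its median; the margin is on the shift between the two levels alone, not on how accurate either level is. This step by the rule: 19.2 kcal/mol plus 0.8 kcal/mol comes to 20.0 kcal/mol, against 19.9 kcal/mol at ωB97M-V/def2-TZVP; the two values lie 0.1 kcal/mol apart, inside the margin.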